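`Nc1[cH:1][cH:2][cH:7][nH:5]1`

What does a hydroxy group on C7 do to a hydrogen shift between the two neighbouring ring carbons of an aminopyrrole? The two reactions are `Nc1[cH:1][cH:2][cH:7][nH:5]1>>NC1=[C-:1][CH2:2][CH+:7][NH:5]1` and `Nc1[cH:1][cH:2][c:7](O)[nH:5]1>>NC1=[C-:1][CH2:2][C+:7](O)[NH:5]1`. In each, the reactant is a five-membered ring bearing an amino group, and H1 is bonded to C1. In the product the former H1 is bonded to C2, so C2-H1 forms and C1-H1 breaks; as drawn, C1 carries a formal negative charge and C7 a formal positive one. The only change in structure is the group on C7: hydrogen in `Nc1[cH:1][cH:2][cH:7][nH:5]1`, hydroxy in `Nc1[cH:1][cH:2][c:7](O)[nH:5]1`. C7 makes and breaks no bond itself. It is bonded to C2, the atom that receives H1, and to N5. Three things are open. How high is each barrier? How far has each of the two bonds to H1 changed at each saddle point? Where does each step come out in energy?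

On conventions, barriers are counted from the reactant as the data set optimised it; unless something else is named they are given in electronic energy, in the gas phase, at ωB97X-D3/def2-TZVP. The energies at ωB97X-D3/def2-TZVP are those of the data set of Grambow, Pattanaik and Green; the set checked for each saddle point that the motion of the imaginary mode fits the bonds that change and reports no path followed down from any of them; bond orders, charges and any energy named at B3LYP-D3(BJ)/def2-SVP are ours, on the data set's geometries. For the two barriers the calculation finds that from the hydrogen member to the hydroxy member the barrier in electronic energy at ωB97X-D3/def2-TZVP in the gas phase (above the reactant as the data set optimised it) goes down by 1.9 kcal/mol, from 82.1 kcal/mol to 80.2 kcal/mol.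

The two saddle points can now be set side by side; throughout, by bond order is meant the Wiberg bond order in the IAO basis, at B3LYP-D3(BJ)/def2-SVP on the data set's geometries. The varied group stands next to C2. The bond to ask about at this point is C2-H1, and here the share of its change in bond order that C2-H1 has made at the transition state of the hydrogen member, 71%, is larger than that at the transition state of the hydroxy member, 59%. The other bond to the shifting hydrogen is C1-H1, one ring atom further from the hydroxy group, and for it the share of its change in bond order that C1-H1 has made at the transition state of the hydrogen member, 77%, is larger than that at the transition state of the hydroxy member, 66%. How evenly do the two bonds change in each member? By the computed measure, the synchronicity at the transition state of the hydrogen member, 0.96, and that at the transition state of the hydroxy member, 0.94, are about the same. On the position of each saddle point between its two sides, the transition state is late in both members. The product side is the place where the drawn positive charge sits on the substituted carbon, and in the computed energies the reaction energy in electronic energy at ωB97X-D3/def2-TZVP in the gas phase (between the two sides as the data set optimised them) for the hydroxy member, 66.3 kcal/mol, is lower than that for the hydrogen member, 75.4 kcal/mol. What remains is the average over the two bonds to H1. Does the mean share of bond change at the transition state go along with the barrier in this pair? In this pair the lower barrier in electronic energy at ωB97X-D3/def2-TZVP in the gas phase goes with the smaller mean share of their change in bond order that the two forming and breaking bonds have made at the transition state.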